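In the reactant `COc1ccc([N:5]2[C:7](=O)[CH2:3][C:6]2(C)C)cc1`, the nitrogen N5 carries a para-methoxyphenyl group. Two ring carbons are bonded to N5: C6, which carries two methyl groups, and C7, which carries a carbonyl oxygen. C3 is a methylene carbon with two hydrogens, and it links C6 to C7. The lactam ring of this molecule has four members. The whole step as drawn reads `COc1ccc([N:5]2[C:7](=O)[CH2:3][C:6]2(C)C)cc1>>COc1ccc([N:5]=[C:7]=O)cc1.C[C:6](C)=[CH2:3]`. The step drawn here, read from left to right, is a [2+2] cycloreversion of a beta-lactam to an alkene and an isocyanate.

The product side holds two separate molecules. One is para-methoxyphenyl isocyanate, `COc1ccc([N:5]=[C:7]=O)cc1`, in which N5 bears the aryl ring and a double bond to C7, while C7 also has a double bond to oxygen. The other is isobutene, `C[C:6](C)=[CH2:3]`, in which C6 bears the two methyl groups and C3 is the methylene end of the alkene. Two ring bonds are gone on the product side: C3-C7 breaks, which separates the methylene carbon from the carbonyl carbon, and C6-N5 breaks, which separates the dimethyl-substituted carbon from the nitrogen. No bond on the product side joins a pair of atoms that were unbonded in the reactant. C3-C6 rises to a double bond, and N5-C7 rises to a double bond. In the reactant, N5 has three bonded partners; in the isocyanate it has two, the aryl carbon and C7. C7 likewise has three bonded partners in the reactant and two in the isocyanate, N5 and oxygen.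

Reaction energies are differences between the separate, relaxed molecules of the two sides; the two levels differ in how the energy is computed, not in the structures: the geometries are those of B3LYP-D3(BJ)/def2-SVP; the energies are electronic, in the gas phase. At B3LYP-D3(BJ)/def2-SVP this step's reaction energy is 19.7 kcal/mol; at B3LYP-D3(BJ)/def2-TZVP it is 12.7 kcal/mol, a shift of -7.0 kcal/mol. In this class, with 46 steps counted, the median shift is -6.6 kcal/mol and eight of ten fall between -7.4 kcal/mol and -6.4 kcal/mol; this step is not among those counted; it lies inside that span. For a further step of this class, its reaction energy at B3LYP-D3(BJ)/def2-SVP less 6.6 kcal/mol stands for the one at B3LYP-D3(BJ)/def2-TZVP; 0.8 kcal/mol is the margin, that span's farthest reach from its median; that margin is on the change of level alone. On this step: 19.7 kcal/mol less 6.6 kcal/mol gives 13.1 kcal/mol; at B3LYP-D3(BJ)/def2-TZVP the calculation gives 12.7 kcal/mol, 0.4 kcal/mol away, inside the margin; the rule aside, 7.0 kcal/mol separates the value at B3LYP-D3(BJ)/def2-SVP from the value at B3LYP-D3(BJ)/def2-TZVP.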